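`CO[C:1]1=[CH:3][C@H:4](c2ccccc2)[S:8](=O)(=O)[CH2:5]1>>CO[C:1](/[CH:3]=[CH:4]/c1ccccc1)=[CH2:5].O=[S:8]=O`

`C[C:1]1=[CH:3][C@H:4](c2ccccc2)[S:8](=O)(=O)[CH2:5]1>>C[C:1](/[CH:3]=[CH:4]/c1ccccc1)=[CH2:5].O=[S:8]=O`

The two reactions shown share their class: either one, taken from left to right as drawn, is a cheletropic loss of sulfur dioxide from a 3-sulfolene to a diene.

The methoxy member and the methyl member start from the same kind of ring, with a phenyl group on it. Going round, the ring runs C1, C3, C4, S8, C5 and back to C1, with the double bond between C1 and C3, the phenyl group on C4 and two oxygens on S8. The right-hand side of each reaction holds two separate molecules. One is sulfur dioxide, made up of S8 and its two oxygens. The other is an open-chain diene with the carbons C5, C1, C3 and C4 in a row, and the phenyl group still on C4.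

Two bonds break, C4-S8 and C5-S8, and they are the two that tied sulfur into the ring. Among the carbons, C4-C3 rises to a double bond and C1-C5 rises to a double bond, while C3-C1 drops to a single bond.

The one change between the members is the group on C1: a methoxy group, attached through its oxygen, in the methoxy member, and a methyl group in the methyl member. It sits on C1 on both sides of the arrow. C1 is an atom whose bonds change, and it is next to C5 and C3. C1 has no bond to S8 or to C4.

The four numbers rest on the structures optimised in the gas phase; one definition serves both members: right-hand side less left-hand side, taken between the separate, relaxed molecules of the two sides; reaction energies are ranked with their signs, the more negative being the lower, and not ranked at 1.0 kcal/mol or less apart; the level B3LYP-D3(BJ)/def2-SVP and electronic energy are common to the four reaction energies.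

The reaction energies in the gas phase are 4.4 kcal/mol (the methoxy member) and 5.9 kcal/mol (the methyl member): a difference of 1.5 kcal/mol, and the methoxy member lies lower.

Taken in a conductor-like polarizable continuum model of acetonitrile, the reaction energy is 7.0 kcal/mol in the methoxy member's case and 9.1 kcal/mol in the methyl member's; the two differ by 2.1 kcal/mol, with the methoxy member the lower.

The difference, the methyl member's reaction energy less the methoxy member's, is itself a reaction energy: that of a formal exchange, the methyl member's reaction run forwards and the methoxy member's run backwards.

Putting the conductor-like model of acetonitrile in place of the gas phase shifts the methoxy member's reaction energy by +2.6 kcal/mol and the methyl member's by +3.2 kcal/mol; the difference reads +1.5 kcal/mol in the gas phase and +2.1 kcal/mol in the conductor-like model of acetonitrile and so changes by 0.6 kcal/mol.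

Within the class (365 counted pairs from 285 reactions), 0.5 kcal/mol is the median size of a difference's change, 3.2 kcal/mol that of a reaction energy's shift; in eight pairs out of ten the change is 0.9 kcal/mol or less; a lower member can be named in the gas phase in 269 pairs: in the conductor-like model of acetonitrile the same member is lower in 258, the other in none, and the call is too close in 11; this pair is part of that count.

On a further pair from this class, no correction is applied: the difference in the gas phase is taken over in the conductor-like model of acetonitrile, and eight times out of ten that misses by 0.9 kcal/mol or less; of the 269 ranked pairs the ranking survives in 258; one reaction energy alone shifts by 3.2 kcal/mol in the median, at least double the 0.5 kcal/mol of a difference; the counts compare one setting with the other and give no verdict on the continuum model.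

The rule, applied to this pair, misses by 0.6 kcal/mol, within the 0.9 kcal/mol allowed; the ranking is the same both times: the methoxy member lies lower in the gas phase and in the conductor-like model of acetonitrile.

How often such an estimate holds was counted on some computed cases of the class; for further cases it may hold less often.

With the geometries unchanged, a better level, ωB97M-V/def2-TZVP, gives gas-phase reaction energies of +14.2 kcal/mol for the methoxy member and +15.5 kcal/mol for the methyl member.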